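The bonds to be made and broken are read from the drawn reaction, `[N-:7]=[N+:3]=[O:8].C[Si](C)(C)[C:2]#[CH:4]>>C[Si](C)(C)[c:2]1[n:7][n:3][o:8][cH:4]1`. The step drawn here, read from left to right, is a 1,3-dipolar cycloaddition of nitrous oxide to an alkyne. Two bonds form: O8-C4, which joins the oxygen end of the dipole to the hydrogen-bearing alkyne carbon, and N7-C2, which joins its nitrogen end to the silicon-bearing alkyne carbon. Nitrous oxide is a chain of three atoms, with N3 at the centre bearing the formal positive charge and N7 at the end bearing the formal negative charge. In the alkyne, C2 carries the trimethylsilyl group and C4 carries one hydrogen. No sigma bond breaks: the double bonds O8-N3 and N3-N7 and the triple bond C4-C2 are drawn in the product as bonds of a new five-membered ring, which has no formal charges.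

Gas phase, electronic energies, barriers from the separated molecules; the geometries come from B3LYP-D3(BJ)/def2-SVP. The barrier of this step: 21.1 kcal/mol at B3LYP-D3(BJ)/def2-SVP; 26.6 kcal/mol at ωB97M-V/def2-TZVP; the move, +5.5 kcal/mol. The moves of 119 steps computed alike in its class have the median +5.5 kcal/mol; the middle eight tenths reach from +5.1 kcal/mol to +5.8 kcal/mol: this step lies inside that span. The ωB97M-V/def2-TZVP barrier of a next step computed alike is estimated from its B3LYP-D3(BJ)/def2-SVP barrier by adding the class's median, and 0.4 kcal/mol is the allowance: no fewer than eight of ten counted steps lay within the allowance. Left as they are, this step's two barriers are 5.5 kcal/mol apart; once the median is added the distance is 0.0 kcal/mol (the sum: 26.6 kcal/mol): within the allowance. This step belongs to the 119 steps counted.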